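I start with the drawing. `c1ccc([C:6]#[N+:3][S-:8])cc1.C/[CH:1]=[CH:4]\OC(F)(F)F>>C[C@@H:1]1[C:6](c2ccccc2)=[N:3][S:8][C@@H:4]1OC(F)(F)F` The alkene carries a methyl group on C1 and a trifluoromethoxy group on C4. The other partner, `[S-:8][N+:3]#[C:6]c1ccccc1`, brings the chain C6, N3, S8, with a phenyl ring on C6. The second member swaps one group and nothing else: `c1ccc([C:6]#[N+:3][S-:8])cc1.C/[CH:1]=[CH:4]\CC#N>>C[C@@H:1]1[C:6](c2ccccc2)=[N:3][S:8][C@@H:4]1CC#N` Here C4 bears a cyanomethyl group.

Where does the change sit? On C4, an atom that gains a bond. In the trifluoromethoxy member, an oxygen is bound directly to C4, and three fluorines sit on the carbon beyond that oxygen. In the cyanomethyl member, a methylene carbon stands between C4 and the cyano group. The methyl group stays on C1 in both members.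

Now the bonds. The two ends of the chain each take one alkene carbon. C6-C1 forms. S8-C4 forms. C1-C4 drops to a single bond, and C6-N3 drops from a triple to a double bond. N3 stands between C6 and S8 and gains no new partner. The product holds a five-membered ring.

That leaves me with questions. Does swapping the group on C4 touch the barrier, and in which direction? Does the swap reach the charge on C4 alone, or also the charge on C1? Does it move the point where the step ends?

The barrier comes next, and I turn to the calculation. Energies are given in electronic energy at ωB97M-V/def2-TZVP//B3LYP-D3(BJ)/def2-SVP in the gas phase and a barrier is counted from the separated molecules, unless something else is named. Going from the cyanomethyl member to the trifluoromethoxy member raises the barrier in electronic energy above the separated molecules at ωB97M-V/def2-TZVP//B3LYP-D3(BJ)/def2-SVP in the gas phase by 3.2 kcal/mol, from 9.7 kcal/mol to 12.9 kcal/mol.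

Next, the two transition states, one bond at a time. Bond orders are Wiberg bond orders in the IAO basis and charges are IAO charges, at B3LYP-D3(BJ)/def2-SVP. I start with S8-C4, the new bond at the atom that carries the group. What charge sits on that carbon in each member? The charge on C4 at the transition state of the cyanomethyl member, -0.13 e, is more negative than that at the transition state of the trifluoromethoxy member, 0.04 e.

Then C6-C1, the other new bond. Its alkene end, C1, is the direct neighbour of C4. What charge sits there? The charge on C1 at the transition state of the trifluoromethoxy member, -0.18 e, is more negative than that at the transition state of the cyanomethyl member, -0.15 e.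

What about the other two reacting atoms, and the progress of the two new bonds? The two members are about the same in the mean share of their change in bond order that the two forming bonds have made, the charge on C6, the charge on S8 and the synchronicity, all at the transition state.

Where on the path does the saddle point stand? The transition state is early in both members.

I move on to the end of the step, the two products against their starting molecules. The reaction energy in electronic energy between the separate, relaxed molecules of the two sides at ωB97M-V/def2-TZVP//B3LYP-D3(BJ)/def2-SVP in the gas phase for the cyanomethyl member, -51.7 kcal/mol, is lower than that for the trifluoromethoxy member, -49.3 kcal/mol.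

One check remains. I go back to the barriers, this time with the method behind the geometries. The barrier in electronic energy above the separated molecules at B3LYP-D3(BJ)/def2-SVP in the gas phase for the cyanomethyl member, 5.3 kcal/mol, is lower than that for the trifluoromethoxy member, 8.1 kcal/mol.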